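Notes to self on the azide and the alkyne. Start at the reactant end, with both partners as drawn: `COc1ccc([N:9]=[N+:3]=[N-:5])cc1.CO[C:1]#[CH:7]>>COc1ccc(-[n:9]2[n:3][n:5][c:1](OC)[cH:7]2)cc1`. The step drawn here, read from left to right, is a 1,3-dipolar cycloaddition of an azide to an alkyne.

Left partner first. The azide chain runs N9, N3, N5, and N9 is the end attached to the benzene ring. N3 carries the formal positive charge and N5 the formal negative one. Across the ring from N9, in the para position, stands a methoxy group. The other partner has two carbons in its triple bond, C1 and C7. C1 carries a second methoxy group through its oxygen, and C7 carries the terminal hydrogen.

Now the right side. The product has a five-membered ring made of three nitrogens and two carbons, with the methoxyphenyl group on one nitrogen and a methoxy group on one carbon. Reading the labels across the arrow, N9 is bonded to C7 and N5 to C1 in that ring. So two bonds form: N9-C7 and N5-C1. Each of them links an end of the azide chain to an end of the triple bond. N3 stays between N9 and N5, and C7 stays joined to C1.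

Before any numbers, the conventions, so these notes stay readable later. Here the level is B3LYP-D3(BJ)/def2-SVP in the gas phase, energies are told in electronic energy and a barrier is measured from the complex of the two partners, save where something else is named. By bond order is meant the Wiberg bond order in the IAO basis.

Where on the path does the transition state lie? The transition state comes at 27% of the stretch of the path in which the bonds change. How far have the bond changes come there? Judged by how far the bond changes have come at the transition state, 21% on average (under 40% early, over 60% late), the transition state is early; the per cent of the stretch says where it lies on the way, which is another measure.

Now look at N9-C7 and N5-C1. 26% of the way along the stretch of the path in which the bonds change, the electronic energy at B3LYP-D3(BJ)/def2-SVP in the gas phase lies 20.5 kcal/mol above the complex of the two partners; N9-C7 measures 2.22 Å (bond order 0.25), N5-C1 measures 2.27 Å (0.25).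

How high is the barrier? The step has a barrier that comes to 20.5 kcal/mol above the complex of the two partners, in electronic energy at B3LYP-D3(BJ)/def2-SVP in the gas phase. Right beside it stands a barrier that comes to 25.5 kcal/mol above the complex of the two partners, in electronic energy at ωB97M-V/def2-TZVP//B3LYP-D3(BJ)/def2-SVP in the gas phase.

Which of N9-C7 and N5-C1 has come further at the transition state? At the transition state, N9-C7 and N5-C1 are about equally far along. And along the path, do these two bonds change together or one after the other? Along the path N9-C7 and N5-C1 change together. The path runs in one stage. In numbers, N9-C7 has made half of its change by 52% of the stretch of the path in which the bonds change, and N5-C1 has made half of its change by 54% of that stretch.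

Now N9-C7 and N5-C1 once more, at the next point of the path. 50% of the way along the stretch of the path in which the bonds change, the electronic energy at B3LYP-D3(BJ)/def2-SVP in the gas phase lies 11.6 kcal/mol above the complex of the two partners; N9-C7 measures 1.98 Å (bond order 0.57), N5-C1 measures 1.97 Å (0.59). The path goes on beyond the point at 50% of that stretch: the energy there is still 86.0 kcal/mol above the minimum at the product end of the path. The calculation gives a reaction energy of -74.4 kcal/mol between the minima at the two ends of the path, in electronic energy at B3LYP-D3(BJ)/def2-SVP in the gas phase.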